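How does the group on the three-membered ring alter the shift of a hydrogen from sulfur to silicon, both in its barrier and in the other quantities of the step?

The one position that varies is the ring carbon bonded to sulfur, and six groups are tried there: pentafluorophenyl, 3-chlorophenyl, propyl, 2-chlorophenyl, 4-chlorophenyl and isopropyl. The pentafluorophenyl member serves as the model, drawn here with its reacting atoms labelled: `C[Si-:4](C)[S@@H+:2]C1(c2c(F)c(F)c(F)c(F)c2F)CC1>>C[SiH:4](C)[S:2]C1(c2c(F)c(F)c(F)c(F)c2F)CC1`. In every member S2 carries H2 and a formal positive charge, while its neighbour Si4 carries two methyl groups and a formal negative charge. The Si4-H2 bond forms and the S2-H2 bond breaks, so the hydrogen passes between two atoms that are directly bonded to each other. Both formal charges are gone in the product, `C[SiH:4](C)[S:2]C1(c2c(F)c(F)c(F)c(F)c2F)CC1`, where S2 has two bonds and silicon holds the hydrogen.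

The members differ only beyond S2, on the ring carbon attached to it. That carbon is one bond away from the sulfur and two bonds away from the silicon. In all six members the atom that the group attaches through is carbon, and the drawn structures divide them into two sets. Four carry a benzene ring. In the pentafluorophenyl member, fluorine occupies all five free ring positions. In the three chlorophenyl members there is a single chlorine: beside the point of attachment in the 2-chlorophenyl member, one carbon on in the 3-chlorophenyl member, and opposite it in the 4-chlorophenyl member. The other two carry open saturated chains: the propyl group is attached through its end carbon, and the isopropyl group through its central carbon, as in `CC(C)C1([SH+][Si-](C)C)CC1`.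

How high is the barrier for each group? For the energies that answer this, here the level is ωB97M-V/def2-TZVP//B3LYP-D3(BJ)/def2-SVP in the gas phase, energies are told in electronic energy and a barrier is measured from the reactant at its lowest located minimum, save where something else is named. Beginning with two of the benzene rings, the barrier in electronic energy above the reactant at its lowest located minimum at ωB97M-V/def2-TZVP//B3LYP-D3(BJ)/def2-SVP in the gas phase for the 3-chlorophenyl member, 15.3 kcal/mol, is higher than that for the pentafluorophenyl member, 14.0 kcal/mol. Pairing a chain with a ring, the barrier in electronic energy above the reactant at its lowest located minimum at ωB97M-V/def2-TZVP//B3LYP-D3(BJ)/def2-SVP in the gas phase for the propyl member, 15.0 kcal/mol, and that for the 2-chlorophenyl member, 15.7 kcal/mol, are about the same. The last pair is likewise mixed: the barrier in electronic energy above the reactant at its lowest located minimum at ωB97M-V/def2-TZVP//B3LYP-D3(BJ)/def2-SVP in the gas phase for the 4-chlorophenyl member, 15.0 kcal/mol, and that for the isopropyl member, 15.7 kcal/mol, are about the same. Over the six members the calculation finds a range of 1.7 kcal/mol between the lowest and the highest value of the barrier in electronic energy above the reactant at its lowest located minimum at ωB97M-V/def2-TZVP//B3LYP-D3(BJ)/def2-SVP in the gas phase in the series.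

Which other quantity changes from member to member? Take the reaction energy. The ring with five fluorines comes with a reaction energy for the pentafluorophenyl member of -57.4 kcal/mol in electronic energy between the reactant and the product, each at its lowest located minimum at ωB97M-V/def2-TZVP//B3LYP-D3(BJ)/def2-SVP in the gas phase. The rings with one chlorine follow with a reaction energy for the 3-chlorophenyl member of -55.8 kcal/mol in electronic energy between the reactant and the product, each at its lowest located minimum at ωB97M-V/def2-TZVP//B3LYP-D3(BJ)/def2-SVP in the gas phase and a reaction energy for the 4-chlorophenyl member of -55.5 kcal/mol in electronic energy between the reactant and the product, each at its lowest located minimum at ωB97M-V/def2-TZVP//B3LYP-D3(BJ)/def2-SVP in the gas phase. Their remaining partner has a reaction energy for the 2-chlorophenyl member of -53.8 kcal/mol in electronic energy between the reactant and the product, each at its lowest located minimum at ωB97M-V/def2-TZVP//B3LYP-D3(BJ)/def2-SVP in the gas phase. For the two chains there are a reaction energy for the propyl member of -54.7 kcal/mol in electronic energy between the reactant and the product, each at its lowest located minimum at ωB97M-V/def2-TZVP//B3LYP-D3(BJ)/def2-SVP in the gas phase and a reaction energy for the isopropyl member of -54.3 kcal/mol in electronic energy between the reactant and the product, each at its lowest located minimum at ωB97M-V/def2-TZVP//B3LYP-D3(BJ)/def2-SVP in the gas phase.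

Where does the moving hydrogen stand at the saddle point? The optimised structures have Si4-H2 at 1.67 Å and S2-H2 at 1.64 Å at the transition state of the pentafluorophenyl member, then Si4-H2 at 1.69 Å and S2-H2 at 1.61 Å at the transition state of the propyl member, and also Si4-H2 at 1.69 Å and S2-H2 at 1.62 Å at the transition state of the isopropyl member.

By bond order is meant the Wiberg bond order in the IAO basis, at B3LYP-D3(BJ)/def2-SVP. How far have the two bonds come at that point? The two forming and breaking bonds have made 58% of their change in bond order on average at the transition state of the pentafluorophenyl member, and the two forming and breaking bonds have made 59% of their change in bond order on average at the transition state of the 2-chlorophenyl member. For the propyl group, the two forming and breaking bonds have made 56% of their change in bond order on average at the transition state of the propyl member, and the two forming and breaking bonds have made 56% of their change in bond order on average at the transition state of the isopropyl member.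

How evenly do they change? The calculation assigns a synchronicity of 0.99 at the transition state of the propyl member, and Si4-H2 and S2-H2 are about equally far along at the transition state of the propyl member. As for the place of the saddle point along the path, the transition state is central in all six members.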